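On seeing `NC(=O)C(N)C(N)=O` and `N/C=C(/N)OC(N)=O` side by side, the forecaster thought of an acyl group moving within one molecule. Before that reasoning is followed, it is worth asking what the drawings alone fix. In `N[C:5](=[O:6])[CH:9](N)[C:4](N)=O` the carbon C9 carries an amino group and two amide carbonyl carbons, C4 and C5. O6 is the carbonyl oxygen on C5. In `N/[C:5]([O:6][C:4](N)=O)=[CH:9]/N` the carbon C4 sits on O6. The bond C4-O6 forms and the bond C9-C4 breaks. C9-C5 rises to a double bond, and C5-O6 drops to a single bond. The reacting atoms C4, C9, C5 and O6 close a ring of four atoms at the transition state.

What did the forecaster make of this? The forecaster pictured C4 bridging between C9 and O6 in that ring. It reasoned that a lone pair on O6 would attack the acyl carbon C4, so that the shift should be easier than a plain four-centre migration. The forecaster argued that the nitrogen on C9 would steady the negative character growing there, and that the nitrogen on C5 would push electron density onto O6. Against this the forecaster reasoned that a carbon-carbon sigma bond would have to be broken in a tight arrangement. It thought that the product would be less stable than the starting diamide. The barrier was therefore expected to be high. For the geometry the forecaster expected C4-O6 to be already fairly short and C9-C4 to be stretched, with both partial bonds of intermediate length. The forecaster concluded that the transition state should be called central.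

Which question can be settled without any energy? The geometry of the saddle point. As a reference for the bond that has to go, the optimised structure has C9-C4 at 1.55 Å at the reactant end of the path. At the saddle point the same bond appears as C9-C4 at 2.15 Å at the transition state. On this distance, the forecast of 1.95 Å for C9-C4 is 0.20 Å shorter than the calculated value. The partner bond needs its own reference, and the calculation finds C4-O6 at 1.36 Å at the product end of the path. On the way there the geometry shows C4-O6 at 1.75 Å at the transition state. The forecast of 1.85 Å for C4-O6 is 0.10 Å longer than the calculated value and counts as a hit.

Does anything stand between the two ends of the path? According to the calculation, the path has a single stage.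

How high does the saddle point stand? An answer needs a convention: the level is ωB97M-V/def2-TZVP//B3LYP-D3(BJ)/def2-SVP in the gas phase and the energies are given in electronic energy, unless something else is named; a barrier is counted from the minimum at the reactant end of the path. How far does the answer depend on the functional? Keeping the structures of the saddle point and of the minima on both sides as B3LYP-D3(BJ)/def2-SVP gave them, the barrier in electronic energy above the minimum at the reactant end of the path in the gas phase is 72.8 kcal/mol at B3LYP-D3(BJ)/def2-SVP, 74.5 kcal/mol at M06-2X/def2-TZVP and 74.4 kcal/mol at ωB97M-V/def2-TZVP. The value to be judged is a barrier in electronic energy above the minimum at the reactant end of the path at ωB97M-V/def2-TZVP//B3LYP-D3(BJ)/def2-SVP in the gas phase that comes to 74.4 kcal/mol. For that height, the blind forecast of 45.0 kcal/mol for the barrier in electronic energy above the minimum at the reactant end of the path at ωB97M-V/def2-TZVP//B3LYP-D3(BJ)/def2-SVP in the gas phase lies 29.4 kcal/mol under the calculated value. The other end of the path is reached with a 23.2 kcal/mol reaction energy in electronic energy between the minima at the two ends of the path at ωB97M-V/def2-TZVP//B3LYP-D3(BJ)/def2-SVP in the gas phase.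

Lengths alone do not tell how much of each bond is there, and another measure has to be defined: by bond order is meant the Wiberg bond order in the IAO basis, by charge the IAO charge, at B3LYP-D3(BJ)/def2-SVP. The ring at the saddle point has a C4-O6 bond order of 0.46 at the transition state and a C9-C4 bond order of 0.34. The two bonds that only change their order show a C9-C5 bond order of 1.22 and a C5-O6 bond order of 1.20. Counted as progress, C4-O6 has made 45% of its change in bond order, and C9-C4 has made 64% of its change in bond order. Over the pair, on average the two forming and breaking bonds stand at 54% of their change in bond order. As to where that places the saddle point along the path, the blind forecast that the transition state would be central holds: this is a central transition state.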